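Bonds to make and break in `CC(C)(c1c(F)c(F)c(F)c(F)c1F)[C:6]#[CH:4].Cl[B:1](Cl)[Cl:9]>>CC(C)(c1c(F)c(F)c(F)c(F)c1F)/[C:6](=[CH:4]/[Cl:9])[B:1](Cl)Cl`: C6-B1 and C4-Cl9 form, B1-Cl9 breaks. As drawn, from left to right, this step is a haloboration of an alkyne, boron and the halogen adding to one side over four centres.

The alkyne partner is `CC(C)(c1c(F)c(F)c(F)c(F)c1F)[C:6]#[CH:4]`. Its triple bond, between C6 and C4, stands at the end of the carbon chain. C4 carries one hydrogen, and C6 carries a quaternary carbon with no hydrogen on it. That quaternary carbon bears two methyl groups and a six-membered carbon ring. Walking out from C6: the quaternary carbon, then the one ring carbon without fluorine, then the other five ring carbons, each with one fluorine. The boron partner is `Cl[B:1](Cl)[Cl:9]`, boron trichloride: B1 bears three chlorines and has no fourth substituent, and Cl9 is one of the three. Neither partner carries a formal charge as drawn.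

At the start the four reacting atoms are bonded as two separate pairs, C6 with C4 and B1 with Cl9. The product `CC(C)(c1c(F)c(F)c(F)c(F)c1F)/[C:6](=[CH:4]/[Cl:9])[B:1](Cl)Cl` has them as one chain, B1-C6-C4-Cl9, and C6-C4 is now a double bond. C6 bears the boron, which has two chlorines left, alongside the quaternary carbon; C4 bears Cl9 and its hydrogen. As drawn, B1 and Cl9 are cis across the double bond.

Geometries from B3LYP-D3(BJ)/def2-SVP; on them electronic energies in the gas phase, barriers from the separated molecules. From M06-2X/def2-TZVP to ωB97M-V/def2-TZVP this step's barrier goes from 21.3 kcal/mol to 18.4 kcal/mol: by -2.9 kcal/mol. In its class the 87 steps computed alike have a median move of -2.5 kcal/mol; eight of ten of those steps lie between -3.2 kcal/mol and -1.9 kcal/mol: this step lies inside that span. The ωB97M-V/def2-TZVP barrier of a next step computed alike is estimated from its M06-2X/def2-TZVP barrier by adding the class's median, and 0.7 kcal/mol is the allowance: eight of ten or more of the steps counted came within the allowance. Left as it stands, this step's 21.3 kcal/mol at M06-2X/def2-TZVP lies 2.9 kcal/mol from its barrier at ωB97M-V/def2-TZVP; the sum with the median is 18.8 kcal/mol, 0.4 kcal/mol the distance left: within the allowance. The 87 steps counted include this step.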